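Notes to self. Bonds to track in `CCC(=O)c1cc[c:8](-[c:7]2[n:4][o:2][c:5](=O)[o:6]2)o1>>CCC(=O)c1cc[c:8]([N:4]=[C:7]=[O:6])o1.O=[C:5]=[O:2]`: C8-N4 forms, C8-C7 breaks, N4-O2 breaks, C5-O6 breaks.

Reading the drawing: C8 is a furan carbon, and it starts out bonded to C7 of the ring built from C7, N4, O2, C5 and O6. At the end C8 carries N4, and that ring is gone. N4, C7 and O6 make up the chain on the furan, while C5 leaves with O2 and its carbonyl oxygen as carbon dioxide. C7-O6 rises to a double bond. O2-C5 rises to a double bond. The ketone chain on the furan is the same on both sides of the arrow.

As drawn, from left to right, this step is a loss of carbon dioxide from a dioxazolone to an isocyanate (the Lossen type).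

Open points for this step: how high is the saddle point, how much does that number depend on the kind of energy quoted, and from which minimum does the count start?

Convention for these notes: unless the sentence names something else, read every energy as electronic energy at ωB97M-V/def2-TZVP on geometries from B3LYP-D3(BJ)/def2-SVP in the gas phase and every barrier as measured from the reactant at its lowest located minimum. The reference number for the step is a 43.8 kcal/mol barrier at ωB97M-V/def2-TZVP//B3LYP-D3(BJ)/def2-SVP in the gas phase, in electronic energy, above the reactant at its lowest located minimum.

Now the other kinds of energy, one at a time. With zero-point energy included, I note a 40.8 kcal/mol barrier at ωB97M-V/def2-TZVP//B3LYP-D3(BJ)/def2-SVP in the gas phase, in electronic energy with zero-point energy, above the reactant at its lowest located minimum. Enthalpy comes next, with a 41.4 kcal/mol barrier at ωB97M-V/def2-TZVP//B3LYP-D3(BJ)/def2-SVP in the gas phase, in enthalpy, above the reactant at its lowest located minimum. Free energy with harmonic modes comes to a 39.8 kcal/mol barrier at ωB97M-V/def2-TZVP//B3LYP-D3(BJ)/def2-SVP in the gas phase, in free energy (harmonic, 1 atm), above the reactant at its lowest located minimum. With the low modes handled after Grimme, the figure is a 40.0 kcal/mol barrier at ωB97M-V/def2-TZVP//B3LYP-D3(BJ)/def2-SVP in the gas phase, in free energy (low modes after Grimme, 1 atm), above the reactant at its lowest located minimum.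

The last switch concerns the standard state. The standard state of a free energy is the agreed reference that fixes how much of each species the value refers to, and for dissolved species that reference is a set concentration. On the molar standard state, the harmonic treatment gives a 39.8 kcal/mol barrier at ωB97M-V/def2-TZVP//B3LYP-D3(BJ)/def2-SVP in the gas phase, in free energy (harmonic, 1 M), above the reactant at its lowest located minimum. The Grimme treatment on that same standard state gives a 40.0 kcal/mol barrier at ωB97M-V/def2-TZVP//B3LYP-D3(BJ)/def2-SVP in the gas phase, in free energy (low modes after Grimme, 1 M), above the reactant at its lowest located minimum.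

Where does the count start? Up to here every barrier stands on the reactant's lowest minimum. The path has a starting point of its own. For the saddle point the calculation has a 43.2 kcal/mol barrier at ωB97M-V/def2-TZVP//B3LYP-D3(BJ)/def2-SVP in the gas phase, in electronic energy, above the minimum at the reactant end of the path.

Now where the step leads. The step ends with a -44.8 kcal/mol reaction energy at ωB97M-V/def2-TZVP//B3LYP-D3(BJ)/def2-SVP in the gas phase, in electronic energy, between the minima at the two ends of the path. The calculation also has a -49.4 kcal/mol reaction energy at B3LYP-D3(BJ)/def2-SVP in the gas phase, in electronic energy, between the minima at the two ends of the path.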